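`C/[C:9](N)=[C:1](\C)N.C[O:3][CH3:5]`

One partner is an alkene whose two double-bond carbons, C1 and C9, each carry one methyl group and one amino group; the other is dimethyl ether, an oxygen between two methyl groups. The reaction as drawn is `C/[C:9](N)=[C:1](\C)N.C[O:3][CH3:5]>>C[O:3][C:1](C)(N)[C:9](C)(N)[CH3:5]`. The bonds that change in this step: a carbon-carbon bond forms, a carbon-oxygen bond forms, a carbon-oxygen bond breaks and a carbon-carbon double bond becomes a single bond; the members of its class, steps that start from two molecules, drawn from a public data set and recomputed here, share this pattern. In the steps of one class the same bonds change and the same ones share an atom; the members have at most 10 non-hydrogen atoms. In the ether, O3 is the oxygen and C5 is one of its methyl carbons. C5 carries three hydrogens, and O3 carries the second methyl group. The C5-O3 bond breaks, which parts the ether into a methyl group and a methoxy group. The methyl group goes to C9 through the new bond C5-C9, and the methoxy group goes to C1 through the new bond O3-C1. Between the alkene carbons, C1-C9 drops to a single bond. At the saddle point the reacting atoms C1, C9, C5 and O3 form a ring of four atoms. The product is one open-chain molecule: C1 now bears the methoxy group, a methyl group and an amino group, and C9 bears two methyl groups, one of them C5, and an amino group. Gas phase, electronic energies, barriers from the separated molecules; the geometries come from B3LYP-D3(BJ)/def2-SVP. At B3LYP-D3(BJ)/def2-SVP this step's barrier is 70.8 kcal/mol, at ωB97M-V/def2-TZVP 78.7 kcal/mol: a move by +7.9 kcal/mol. Over 179 steps of the class, computed alike, that change has a median of +5.3 kcal/mol; its middle eight tenths run from +2.7 kcal/mol to +9.2 kcal/mol: this step lies inside that span. What carries over to a next step computed alike is the barrier at B3LYP-D3(BJ)/def2-SVP plus the class's median, with an allowance of 3.9 kcal/mol, as an estimate of the barrier at ωB97M-V/def2-TZVP: eight of ten or more of the counted steps lay inside. If nothing is added, this step's barrier at B3LYP-D3(BJ)/def2-SVP is 7.9 kcal/mol off the one at ωB97M-V/def2-TZVP; the sum with the median, 76.1 kcal/mol, is 2.6 kcal/mol off, within the allowance. This step is one of the 179 steps counted.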